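`C[C:2]#[N+:4][S-:8].C[C:6]1=[CH:9]CCC1=O`

Both reactions start from the same partner, `C[C:2]#[N+:4][S-:8]`, whose carbon C2 and sulfur S8 are the two ends that react. The other partner is a five-membered ring ketone with one ring double bond, between C6 and C9. C6 stands next to the carbonyl carbon, and C9 carries a hydrogen. In one member C6 bears a methyl group, `CC1=CCCC1=O`, and in the other a methoxy group, `COC1=CCCC1=O`. The two differ in that group alone. For the methyl member the labelled reaction is `C[C:2]#[N+:4][S-:8].C[C:6]1=[CH:9]CCC1=O>>C[C:2]1=[N:4][S:8][C@@:6]2(C)C(=O)CC[C@@H:9]12`. The varied group sits directly on C6, an atom that gains a bond. C2-C9 and S8-C6 are the two new bonds, C9-C6 drops to a single bond, and C2-N4 drops from a triple to a double bond.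

From these structures the forecaster reasoned that the ring ketone would act as the electron acceptor of the pair. The forecaster expected anything that raises the empty orbital of the ring to slow the reaction. The forecaster argued that the lone pair of a methoxy group on C6 would conjugate with the double bond and the carbonyl, and that this would leave a poorer acceptor, though it was mistaken about the carbonyl, with which that lone pair is only cross-conjugated. A methyl group should be only a weak donor by comparison. The forecaster concluded that the methyl member would have the lower barrier, and it guessed a value for the gap.

Energies are given in electronic energy at ωB97M-V/def2-TZVP//B3LYP-D3(BJ)/def2-SVP in the gas phase, unless something else is named, and a barrier is counted from the separated molecules. On the direction of the effect, the blind forecast that the methyl member would have the lower barrier does not hold: the barrier in electronic energy above the separated molecules at ωB97M-V/def2-TZVP//B3LYP-D3(BJ)/def2-SVP in the gas phase for the methoxy member, 8.3 kcal/mol, is lower than that for the methyl member, 10.5 kcal/mol. As for the margin between the two members, the blind forecast of 2.5 kcal/mol for the gap by which the methyl member would lie below the other, both barriers taken in electronic energy above the separated molecules at ωB97M-V/def2-TZVP//B3LYP-D3(BJ)/def2-SVP in the gas phase, came out 4.7 kcal/mol too large. In the calculation, the barrier in electronic energy above the separated molecules at ωB97M-V/def2-TZVP//B3LYP-D3(BJ)/def2-SVP in the gas phase of the methyl member lies 2.2 kcal/mol above that of the methoxy member. As a second view of the two members, the barrier in electronic energy above the separated molecules at B3LYP-D3(BJ)/def2-SVP in the gas phase for the methoxy member, 0.3 kcal/mol, is lower than that for the methyl member, 4.4 kcal/mol.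

What happens at the transition state itself? Here by bond order is meant the Wiberg bond order in the IAO basis, by charge the IAO charge, at B3LYP-D3(BJ)/def2-SVP. Where along the path do the two members stand? The transition state is early in both members. The varied group stands on C6. The bond to ask about next is S8-C6, which joins sulfur to that very atom. At the transition state of the methoxy member, S8-C6 is less advanced than C2-C9. Across the pair, the two members are about the same in the mean share of their change in bond order that the two forming bonds have made and the charge on C2, all at the transition state. How evenly do the two forming bonds change? The synchronicity at the transition state of the methoxy member, 0.64, is smaller than that at the transition state of the methyl member, 0.79.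

The two carbons of the ring double bond come next. At C6, the seat of the varied group, the charge on C6 at the transition state of the methoxy member, 0.17 e, is more positive than that at the transition state of the methyl member, -0.02 e. At its neighbour C9, the charge on C9 at the transition state of the methyl member, -0.15 e, is more positive than that at the transition state of the methoxy member, -0.19 e. Where does the step end? The calculation finds that the reaction energy in electronic energy between the separate, relaxed molecules of the two sides at ωB97M-V/def2-TZVP//B3LYP-D3(BJ)/def2-SVP in the gas phase for the methoxy member, -44.6 kcal/mol, and that for the methyl member, -45.0 kcal/mol, are about the same. Turning back to the sulfur end, the charge on S8 at the transition state of the methyl member, 0.03 e, is more positive than that at the transition state of the methoxy member, -0.05 e.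

Does the charge on S8 go along with the barrier here?

In this pair the lower barrier in electronic energy above the separated molecules at ωB97M-V/def2-TZVP//B3LYP-D3(BJ)/def2-SVP in the gas phase goes with the more negative charge on S8 at the transition state.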